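I want the bonds that form and break, and I read them off this step: `[Pd+:6]<-1(<-[P:5](c2ccccc2)(CCC[P:3]1(c1ccccc1)c1ccccc1)c1ccccc1)[CH2:2][CH2:4]c1c[nH]c(c1)C(=O)NCCC(c1[nH]c(nc1)N)=O>>[PdH+:6]<-1<-2(<-[P:3](c3ccccc3)(c3ccccc3)CCC[P:5]1(c1ccccc1)c1ccccc1)<-[CH:4](=[CH2:2]2)c1cc([nH]c1)C(NCCC(=O)c1[nH]c(N)nc1)=O` By the drawing, Pd6-H4 forms, and C4-H4 breaks; C4 joins Pd6 as part of the bound alkene. What happens here is the loss of a beta hydrogen from a cationic palladium alkyl to the metal. I note where my shapes and energies come from before I read any of them. OrbMol v2 (a neural network potential) produced geometries and energies.

Now I look at what sits on the metal. In the starting complex Pd6 carries bis(diphenylphosphino)propane. A carbon chain links P3 and P5, and each of these atoms carries two phenyl rings. C2 is a methylene group on Pd6, and C4 is its neighbour. C4 carries a pyrrole ring. From that ring an amide side chain runs out to a ketone and an aminoimidazole ring. These groups hold no bond to the metal in either form of the step.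

Does anything else reach the metal at the start? The drawing omits it, but at the start H4 and C4 are already held by Pd6, an agostic contact. At the end I see H4, P3, P5 and the alkene on Pd6, with C2 and C4 forming one side-on hold. Which atoms stand opposite each other? At the start C2 stands across Pd6 from P5, at the end the former H4 from P3; forms with the ligands rearranged were not computed.

How does the shape go through the three points? I follow the travelling hydrogen first. Before the step C4-H4 is 1.18 Å, at the saddle point 1.66 Å. Pd6-H4 passes from 1.60 Å at the saddle to 1.57 Å after the step. Then I turn to the carbon framework. Pd6-C4 is 2.33 Å before the step and 2.29 Å at the saddle point. Pd6-C2 moves from 2.04 Å before the step to 2.14 Å in the transition state and to 2.33 Å after the step. Before the step C2-C4 is 1.49 Å, at the transition state 1.41 Å, after the step 1.36 Å. The chelate comes last. Pd6-P5 runs from 2.35 Å before the step to 2.29 Å in the transition structure and to 2.24 Å after the step. At the transition state Pd6-P3 measures 2.32 Å; it is 2.25 Å before the step and 2.37 Å after the step.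

Now I want the energy picture. OrbMol v2 approximates ωB97M-V/def2-TZVPD; a small network taught at this level on like steps corrected its electronic energies. The system holds a single positive charge overall, with no counterion. Gas-phase electronic energy is meant, counted from the starting form. The path takes a climb of 2.6 kcal/mol to the saddle point. The path was traced from one starting conformer. Counted from the start, the final form is 2.4 kcal/mol lower.

How far can I lean on these energies? One barrier of the step, forward or back, lies near the method's error. What does the energy scale leave out? The electronic energies hold no zero-point energy, while a hydrogen moves in this step.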